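Look first at what is drawn on the board. In `C[CH:4]=[C:8]=O` the carbon C4 carries a methyl group and a hydrogen, and it is doubly bonded to C8, which in turn is doubly bonded to an oxygen. In `FC(F)C[CH:2]=[O:5]` the carbon C2 carries a hydrogen and a methylene group, the next carbon along bears two fluorines, and C2 is doubly bonded to O5.

What has to happen to these two molecules? C4-C2 forms, and C8-O5 forms. C4-C8 drops to a single bond, and C2-O5 drops to a single bond. The product, `C[C@@H]1C(=O)O[C@H]1CC(F)F`, holds a four-membered ring.

Now the open questions. How high is the saddle point that leads there? And when a colleague asks you for the barrier, which number do you give? This saddle point carries several barriers, each correct for its own kind of energy. Let us take them one at a time, starting from the bare electronic energy.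

First we fix the convention: the level is ωB97M-V/def2-TZVP//B3LYP-D3(BJ)/def2-SVP in the gas phase and the energies are given in electronic energy, unless something else is named; a barrier is counted from the separated molecules. For this step the calculation gives a barrier of 22.2 kcal/mol in electronic energy above the separated molecules at ωB97M-V/def2-TZVP//B3LYP-D3(BJ)/def2-SVP in the gas phase.

What happens when the zero-point term comes in? Going from electronic energy to electronic energy with zero-point energy at B3LYP-D3(BJ)/def2-SVP in the gas phase raises the barrier, counted from the separated molecules, by 1.8 kcal/mol. The step then has a barrier of 24.0 kcal/mol in electronic energy with zero-point energy above the separated molecules at ωB97M-V/def2-TZVP//B3LYP-D3(BJ)/def2-SVP in the gas phase.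

And the enthalpy? Here the calculation finds a barrier of 23.2 kcal/mol in enthalpy above the separated molecules at ωB97M-V/def2-TZVP//B3LYP-D3(BJ)/def2-SVP in the gas phase.

Now for the kind of energy that many of you will reach for. The free energy of the step comes out as a barrier of 36.3 kcal/mol in free energy (harmonic, 1 atm) above the separated molecules at ωB97M-V/def2-TZVP//B3LYP-D3(BJ)/def2-SVP in the gas phase. Have you looked at how the low modes are handled? Treated after Grimme, they leave the step with a barrier of 37.0 kcal/mol in free energy (low modes after Grimme, 1 atm) above the separated molecules at ωB97M-V/def2-TZVP//B3LYP-D3(BJ)/def2-SVP in the gas phase.

One choice remains, and you have to state it whenever you quote a free energy. The standard state is the reference condition at which every species is taken to stand: a fixed pressure for a gas, and a fixed concentration for molecules dissolved in a liquid. What does that choice do here? With the harmonic treatment, the step has a barrier of 34.4 kcal/mol in free energy (harmonic, 1 M) above the separated molecules at ωB97M-V/def2-TZVP//B3LYP-D3(BJ)/def2-SVP in the gas phase. With the low modes after Grimme, the same saddle point has a barrier of 35.1 kcal/mol in free energy (low modes after Grimme, 1 M) above the separated molecules at ωB97M-V/def2-TZVP//B3LYP-D3(BJ)/def2-SVP in the gas phase.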